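`[H]/N=[C:3](\N[C:6](C)=[O:4])[C:7](C)=O`

Two acetyl groups mark the reactant of this step, one on C3 and one on the nitrogen attached to C3: `[H]/N=[C:3](\N[C:6](C)=[O:4])[C:7](C)=O>>[H]/N=[C:3]1\N[C@:6]1(C)[O:4][C:7](C)=O`. A carbon-carbon bond forms, a carbon-oxygen bond forms, a carbon-carbon bond breaks and a carbon-oxygen double bond becomes a single bond: this step and the other members of its class, steps that start from one molecule, taken from two public data sets and computed anew, share this pattern of bonds. The class takes in which changing bonds share an atom and leaves out all else in a structure; in size the members go up to 10 non-hydrogen atoms. The reactant is one open-chain molecule. C3 carries three groups: an imine nitrogen bearing hydrogen, the acetyl carbon C7, and a nitrogen bearing hydrogen that links it to C6. C6 is the carbonyl carbon of the other acetyl group, with a methyl group and the double-bonded oxygen O4. C7 bears a methyl group and a carbonyl oxygen. In the step, C3-C7 breaks and C7-O4 forms, which moves C7 from C3 to O4. C3-C6 forms, and C6-O4 drops to a single bond. At the saddle point the reacting atoms C3, C6, O4 and C7 form a ring of four atoms. The product holds a new three-membered ring made of C3, C6 and the nitrogen between them, with the imine nitrogen on C3 outside the ring. C6 now bears a methyl group and O4, and O4 links C6 to C7, the carbonyl carbon of an ester group. Both barriers are electronic energies in the gas phase, counted from the minimum at the reactant end of the path, on geometries from B3LYP-D3(BJ)/def2-SVP. Between M06-2X/def2-TZVP and ωB97M-V/def2-TZVP this step's barrier moves by +1.0 kcal/mol: from 91.1 kcal/mol to 92.1 kcal/mol. Its class, 119 steps computed alike, has a median of +0.6 kcal/mol for that change, with eight of ten from -1.3 kcal/mol to +2.0 kcal/mol: this step lies inside that span. A median move of +0.6 kcal/mol is less than the scatter around it: the allowance counts for more than the median; for a next step of this class computed alike, add the class's median to its barrier at M06-2X/def2-TZVP and allow 1.9 kcal/mol either way for the barrier at ωB97M-V/def2-TZVP: the sum lay that near in eight of ten or more of the steps counted. With nothing added this step's barrier at M06-2X/def2-TZVP lies 1.0 kcal/mol from the one at ωB97M-V/def2-TZVP; the class's median brings it to 91.7 kcal/mol, which is 0.4 kcal/mol off: within the allowance. The 119 steps counted include this step.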